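`FC(F)(F)[C@@H:2]1[CH:6]=[N:9][CH2:5]1`

Straight off the drawing: the trifluoromethyl group sits on C2, which also carries one hydrogen, and C2 is the one reacting atom with a substituent other than hydrogen. Next to it, C6 has one hydrogen and C5 is a methylene carbon, while N9 is bonded to C6 and C5 alone. The step as drawn: `FC(F)(F)[C@@H:2]1[CH:6]=[N:9][CH2:5]1>>FC(F)(F)/[CH:2]=[CH:6]\[N:9]=[CH2:5]`. The step drawn here, read from left to right, is a four-electron ring opening of a 1-azetine.

Now the reactant on its own, `FC(F)(F)[C@@H:2]1[CH:6]=[N:9][CH2:5]1`. It is a ring of four atoms, running C2, C6, N9, C5 and back to C2. Three of the ring bonds are drawn single: C2-C6, N9-C5 and C2-C5. The fourth, C6-N9, is drawn double. The trifluoromethyl group is a substituent on the ring, and its carbon is a ring member of nothing. C2 is the one stereocentre of the reactant, drawn with a defined configuration.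

Then the changes, bond by bond. C2-C5 breaks, and it is the one bond that does. No new pair of atoms is joined, and each hydrogen stays on the atom that carried it. C6-N9 drops to a single bond. C2-C6 rises to a double bond. N9-C5 rises to a double bond.

The product, `FC(F)(F)/[CH:2]=[CH:6]\[N:9]=[CH2:5]`, is an open chain with no ring and no stereocentre. C2 now bears the trifluoromethyl group and one hydrogen at one end of a carbon-carbon double bond, and about that double bond the trifluoromethyl group and N9 are drawn cis. C5 is now a methylene end, doubly bonded to N9. In this class one molecule passes through the saddle point; level, geometries and harmonic frequencies: B3LYP-D3(BJ)/def2-SVP, gas phase; both barriers count from the reactant at its lowest located minimum. Added here is the change in zero-point energy, the energy that a molecule's vibrations keep even at absolute zero. A correction of -1.7 kcal/mol leads from 37.1 kcal/mol in electronic energy to 35.4 kcal/mol with zero-point energy. Four in five of 329 counted reactions of the class show a correction from -2.1 kcal/mol to -1.5 kcal/mol, median -1.8 kcal/mol. For a further reaction of the class: its electronic barrier less 1.8 kcal/mol, margin 0.3 kcal/mol: enough in at least four of five counted reactions. Here: 35.3 kcal/mol with the median correction, 35.4 kcal/mol by the calculation: 0.1 kcal/mol apart, inside the margin.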